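`F[C:5]F.C[C:6](C=O)=[CH2:3]`

Bonds to make: C5-C3 and C5-C6, both from the same carbon, in `F[C:5]F.C[C:6](C=O)=[CH2:3]>>C[C@:6]1(C=O)[C:5](F)(F)[CH2:3]1`.

As drawn, from left to right, this step is an addition of a singlet carbene to an alkene (cyclopropanation).

The left side has two molecules. The first, `F[C:5]F`, is difluorocarbene: C5 holds two fluorines, has just those two bonds and carries no drawn charge. The second, `C[C:6](C=O)=[CH2:3]`, is methacrolein, an aldehyde with a carbon-carbon double bond between C3 and C6. C3 is the methylene end of that double bond, with two hydrogens on it. C6 is the inner end and bears the methyl group and the formyl group.

The right side is one molecule, `C[C@:6]1(C=O)[C:5](F)(F)[CH2:3]1`, a cyclopropane. Its ring has three carbons. C3-C6 drops to a single bond, and no bond breaks outright. C5 ends up with four bonds. C6 becomes a quaternary carbon and a stereocentre, drawn as one enantiomer, whereas neither molecule on the left has a stereocentre.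

Both reaction energies are differences between the separate, relaxed molecules of the two sides, product side less reactant side; in this class two molecules become one; everything here is at B3LYP-D3(BJ)/def2-SVP in the gas phase, the geometries and harmonic frequencies too; 298.15 K, every species an ideal gas at 1 atm. The correction of this step is +16.2 kcal/mol: its reaction energy is -52.6 kcal/mol in electronic energy and -36.4 kcal/mol in free energy. Two molecules end as one, so free motion has turned into vibration: the entropy term alone comes to +13.3 kcal/mol; the rest of the correction, +2.9 kcal/mol, is zero-point energy and thermal enthalpy. For the 22,021 computed steps of whatever class in which two molecules become one, the largest with 28 non-hydrogen atoms, the middle one of the corrections is +18.1 kcal/mol; four in five stay between +16.1 kcal/mol and +19.7 kcal/mol; where no class is known, add 18.1 kcal/mol to the electronic reaction energy and keep a margin of 2.0 kcal/mol. That margin comes from the classes counted, most of them cycloadditions, and does not hold for every class: many steps that join two molecules add only about 15 kcal/mol. +16.7 kcal/mol is the median correction of 134 counted steps of this one class; four in five of them lie from +16.1 kcal/mol to +17.2 kcal/mol; this step lies inside that range. The class's rule gives a further step's reaction energy in free energy as its electronic reaction energy plus 16.7 kcal/mol, give or take 0.6 kcal/mol (how far that range reaches from its median); a margin here is on the correction alone, not on the reaction energy's own accuracy. This step by the coarser rule: -34.5 kcal/mol, against -36.4 kcal/mol from the calculation, a gap of 1.9 kcal/mol, inside that rule's margin of 2.0 kcal/mol. The class's rule on this step: -52.6 kcal/mol plus 16.7 kcal/mol gives -35.9 kcal/mol, 0.5 kcal/mol from the computed -36.4 kcal/mol, inside the class's margin of 0.6 kcal/mol; here the class's rule comes nearer.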